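`C/[N:6]=[CH:8]\N.N#[C:3][NH:2]N`

We begin with the bonds to be made and broken, C8-N2, N6-C3 and N2-C3, and you read them off this reaction: `C/[N:6]=[CH:8]\N.N#[C:3][NH:2]N>>C[N:6]([C:3]#N)[CH:8](N)[NH:2]N`. Sorted by what happens to the bonds, this step stands with steps that start from two molecules, from a public data set, recomputed at one level, in which likewise two carbon-nitrogen bonds form, a carbon-nitrogen bond breaks and a carbon-nitrogen double bond becomes a single bond. Of a structure only the changing bonds, and which of them have an atom in common, decide on membership; 10 non-hydrogen atoms is the largest member's size.

What does each molecule bring to the step? The left-hand molecule carries a methyl group on N6, and N6 is joined by a double bond to C8; C8 bears one hydrogen and an amino group. The right-hand molecule is a hydrazine with a cyano group: C3 holds a triple bond to its nitrogen and a single bond to N2, and N2 bears one hydrogen and a terminal amino group. Which bonds change, then? C8-N2 forms, joining that hydrazine nitrogen to the carbon of the double bond. N6-C3 forms and N2-C3 breaks, so the cyano group ends up on N6. C8-N6 drops to a single bond. Where do the reacting atoms stand at the saddle point? C8, N6, C3 and N2 form a ring of four atoms there. And what is new in the product? N6 now bears the cyano group beside its methyl group, and C8 now bears the hydrazine nitrogen N2 beside its hydrogen and its amino group.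

Both barriers count from the separated molecules, at B3LYP-D3(BJ)/def2-SVP, with geometries and harmonic frequencies of that level, as ideal gases at 298.15 K and 1 atm each; in this class two molecules meet at the saddle point. The Gibbs free energy of activation is the electronic barrier plus the changes in zero-point energy and thermal enthalpy, plus the entropy term, which is minus the temperature times the change in entropy. This step's barrier: 38.8 kcal/mol in electronic energy, 52.6 kcal/mol in free energy; the correction is +13.8 kcal/mol. By itself the entropy term is +13.1 kcal/mol: two molecules that moved freely are one unit at the saddle point, and that motion is now vibration. Among 102 steps of this class the correction runs from +12.0 kcal/mol to +15.1 kcal/mol in four cases of five, with +13.9 kcal/mol as its median; the step told here lies inside that range. On a further step of the class add 13.9 kcal/mol to the electronic barrier and keep a margin of 1.9 kcal/mol: that held in at least four of five counted steps. Checked on this step itself: 52.7 kcal/mol from the rule, 52.6 kcal/mol from the calculation, a distance of 0.1 kcal/mol, inside the margin.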